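At the reactant end of the path stands `CCO[CH2:5][C:3][Cl:6]`. Reading the chain from the left, an ethyl group sits on oxygen, the oxygen sits on C5, and C5 is joined to C3, which carries Cl6. C5 has four bonds: to oxygen, to C3, to H5 and to a second hydrogen. C3 has two bonds, one to C5 and one to Cl6. The whole step as drawn is `CCO[CH2:5][C:3][Cl:6]>>CCO/[CH:5]=[CH:3]\[Cl:6]`. As drawn, from left to right, this step is a 1,2-shift of hydrogen in a singlet carbene.

Comparing the two sides of the drawing names the changes. H5 sits on C5 on the left and on C3 on the right, so H5-C3 forms and H5-C5 breaks. Both of these bonds end at H5, and this hydrogen travels from one carbon to the carbon next to it. C5-C3 is single on the left and double on the right, so it rises to a double bond. The oxygen stays on C5, Cl6 stays on C3, and the ethyl group is the same on both sides. Three things stay open: the place of the transition state, the height of the barrier, and the energy of the whole step.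

Two measures carry the account from here on. Unless something else is named, an energy here is an electronic energy at B3LYP-D3(BJ)/def2-SVP in the gas phase, and a barrier is counted from the minimum at the reactant end of the path. Bond orders are Wiberg bond orders in the IAO basis and charges are IAO charges.

Along the path, attention rests on H5 and its two carbon neighbours, C5 and C3. Where does the transition state lie? The transition state comes at 39% of the stretch of the path in which the bonds change. The atoms to read at that point are H5, C3 and C5: 39% into the stretch of the path in which the bonds change, the electronic energy at B3LYP-D3(BJ)/def2-SVP in the gas phase stands at 4.1 kcal/mol above the minimum at the reactant end of the path; H5-C3 is 1.48 Å long (bond order 0.32), H5-C5 is 1.24 Å long (0.58).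

How high is the climb from the reactant end to this saddle point? The calculation finds a barrier of 4.1 kcal/mol in electronic energy above the minimum at the reactant end of the path at B3LYP-D3(BJ)/def2-SVP in the gas phase, and beside it stands a barrier of 4.0 kcal/mol in electronic energy above the minimum at the reactant end of the path at ωB97M-V/def2-TZVP//B3LYP-D3(BJ)/def2-SVP in the gas phase. How far have the bond changes come at this transition state? Judged by how far the bond changes have come at the transition state, 32% on average (under 40% early, over 60% late), the transition state is early; the per cent of the stretch says where it lies on the way, which is another measure. The path has a single stage.

On the descent, H5-C3 and H5-C5 are again the bonds to read: 98% into the stretch of the path in which the bonds change, the electronic energy at B3LYP-D3(BJ)/def2-SVP in the gas phase stands at 29.2 kcal/mol below the minimum at the reactant end of the path; H5-C3 is 1.13 Å long (bond order 0.89), H5-C5 is 1.78 Å long (0.05). The point at 98% of that stretch is not the path's end: its energy stands 34.4 kcal/mol above the minimum at the product end of the path. The step has a -63.6 kcal/mol reaction energy in electronic energy between the minima at the two ends of the path at B3LYP-D3(BJ)/def2-SVP in the gas phase.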